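`COc1ccc(/[C:9]([CH3:5])=[CH:1]/[C:3](C)=[O:4])cc1`

H5-O4 has to be made and H5-C5 has to be broken in the step `COc1ccc(/[C:9]([CH3:5])=[CH:1]/[C:3](C)=[O:4])cc1>>COc1ccc([C:9](=[CH2:5])/[CH:1]=[C:3](/C)[OH:4])cc1`. H5 starts on the methyl carbon C5, which is joined to C9. C9 also bears the methoxyphenyl group and is joined by a double bond to C1; C1 is joined to the carbonyl carbon C3, and C3 to O4. Read along that chain, the drawn structures show that C5-C9 rises to a double bond, C9-C1 drops to a single bond, C1-C3 rises to a double bond and C3-O4 drops to a single bond. The structure on the right carries the former H5 on O4 as a hydroxyl group, with C5 as a methylene end. The step drawn here, read from left to right, is a [1,5] sigmatropic shift of hydrogen from a methyl group, cis to the carbonyl group, to the oxygen of an enone or enal, giving a dienol.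

The saddle point and the minima on both sides were optimised at B3LYP-D3(BJ)/def2-SVP in the gas phase, and every other level below is a single point on those structures. Three questions stand open. How high is the barrier to carrying H5 from C5 to O4? What reaction energy goes with it? How far do these two numbers differ from level to level?

For the energies that come next, the level here is B3LYP-D3(BJ)/def2-SVP in the gas phase and the kind of energy electronic energy, save where another is named; a barrier is measured from the reactant at its lowest located minimum. The calculation finds a 26.0 kcal/mol barrier above the reactant at its lowest located minimum, in electronic energy at B3LYP-D3(BJ)/def2-SVP in the gas phase for the passage of H5 from C5 to O4. The two ends of the step are set apart by a reaction energy of 10.3 kcal/mol between the reactant and the product, each at its lowest located minimum, in electronic energy at B3LYP-D3(BJ)/def2-SVP in the gas phase.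

The next single point keeps the basis set of the optimisation and exchanges the functional. There the step has a 24.2 kcal/mol barrier above the reactant at its lowest located minimum, in electronic energy at PBE0-D3(BJ)/def2-SVP//B3LYP-D3(BJ)/def2-SVP in the gas phase. In electronic energy in the gas phase, the change from B3LYP-D3(BJ)/def2-SVP to PBE0-D3(BJ)/def2-SVP//B3LYP-D3(BJ)/def2-SVP lowers the barrier, counted from the reactant at its lowest located minimum, by 1.8 kcal/mol. The same single point carries a reaction energy of 9.6 kcal/mol between the reactant and the product, each at its lowest located minimum, in electronic energy at PBE0-D3(BJ)/def2-SVP//B3LYP-D3(BJ)/def2-SVP in the gas phase.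

A second exchange of this kind comes next. Its single point yields a 27.7 kcal/mol barrier above the reactant at its lowest located minimum, in electronic energy at ωB97X-D/def2-SVP//B3LYP-D3(BJ)/def2-SVP in the gas phase. In electronic energy in the gas phase, the change from B3LYP-D3(BJ)/def2-SVP to ωB97X-D/def2-SVP//B3LYP-D3(BJ)/def2-SVP raises the barrier, counted from the reactant at its lowest located minimum, by 1.7 kcal/mol. Between the ends of the step it places a reaction energy of 10.4 kcal/mol between the reactant and the product, each at its lowest located minimum, in electronic energy at ωB97X-D/def2-SVP//B3LYP-D3(BJ)/def2-SVP in the gas phase.

Two further levels leave that basis set. The first of these single points returns a 28.2 kcal/mol barrier above the reactant at its lowest located minimum, in electronic energy at ωB97M-V/def2-TZVP//B3LYP-D3(BJ)/def2-SVP in the gas phase. In electronic energy in the gas phase, the change from B3LYP-D3(BJ)/def2-SVP to ωB97M-V/def2-TZVP//B3LYP-D3(BJ)/def2-SVP raises the barrier, counted from the reactant at its lowest located minimum, by 2.2 kcal/mol. For the two ends of the step it gives a reaction energy of 9.1 kcal/mol between the reactant and the product, each at its lowest located minimum, in electronic energy at ωB97M-V/def2-TZVP//B3LYP-D3(BJ)/def2-SVP in the gas phase.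

On the same structures the last single point shows a 29.7 kcal/mol barrier above the reactant at its lowest located minimum, in electronic energy at B3LYP/6-31G(d)//B3LYP-D3(BJ)/def2-SVP in the gas phase. In electronic energy in the gas phase, the change from B3LYP-D3(BJ)/def2-SVP to B3LYP/6-31G(d)//B3LYP-D3(BJ)/def2-SVP raises the barrier, counted from the reactant at its lowest located minimum, by 3.7 kcal/mol. The ends of the step stand apart by a reaction energy of 15.9 kcal/mol between the reactant and the product, each at its lowest located minimum, in electronic energy at B3LYP/6-31G(d)//B3LYP-D3(BJ)/def2-SVP in the gas phase.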